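Notes to self on what "the barrier" means for one cycloaddition. Start with the drawn structures. The dipole is `C[C:6]#[N+:1][N-:5]c1ccccc1`: C6 carries a methyl group and is triply bonded to N1, which has the formal positive charge, and N5 next to it has the formal negative charge and a phenyl ring. The alkyne is `C[C:4]#[C:9]C=O`: C4 carries a methyl group and C9 carries the formyl group. The product is `C[c:6]1[n:1][n:5](-c2ccccc2)[c:9](C=O)[c:4]1C`. C6-C4 forms and N5-C9 forms, so a ring of five atoms closes, with the phenyl ring on N5 next to the formyl group on C9.

What would one expect with no computer? The forecaster reasoned that the formyl group should pull down the empty orbital of the alkyne and keep the climb small. It thought that the phenyl ring on N5 would spread out the dipole and push the barrier up a little, and that the methyl group on C4 would add some resistance. For the reaction energy the forecaster argued that weak pi bonds would be traded for sigma bonds, and that the new ring should be strongly stabilised with the formyl group conjugated into it.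

Before any energy, the convention: what follows is electronic energy at ωB97M-V/def2-TZVP on geometries from B3LYP-D3(BJ)/def2-SVP in the gas phase wherever nothing else is named, with each barrier counted from the separated molecules. For the saddle point the calculation gives a 4.7 kcal/mol barrier in electronic energy above the separated molecules at ωB97M-V/def2-TZVP//B3LYP-D3(BJ)/def2-SVP in the gas phase. On the height of the climb, the blind forecast of 13.0 kcal/mol for the barrier in electronic energy above the separated molecules at ωB97M-V/def2-TZVP//B3LYP-D3(BJ)/def2-SVP in the gas phase came out 8.3 kcal/mol too high. Product side next. The blind forecast of -76.0 kcal/mol for the reaction energy in electronic energy between the separate, relaxed molecules of the two sides at ωB97M-V/def2-TZVP//B3LYP-D3(BJ)/def2-SVP in the gas phase came out 32.7 kcal/mol too high.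

Now the same saddle point in other kinds of energy. Zero-point energy comes in as follows: going from electronic energy to electronic energy with zero-point energy at B3LYP-D3(BJ)/def2-SVP in the gas phase raises the barrier, counted from the separated molecules, by 1.2 kcal/mol. The enthalpy of activation is the difference in enthalpy between the transition state and the starting molecules, that is, electronic energy plus zero-point and thermal terms. Here going from electronic energy to enthalpy at B3LYP-D3(BJ)/def2-SVP in the gas phase moves the barrier, counted from the separated molecules, by 0.5 kcal/mol, which counts as about the same. The step to free energy is another matter: going from electronic energy to free energy (harmonic, 1 atm) at B3LYP-D3(BJ)/def2-SVP in the gas phase raises the barrier, counted from the separated molecules, by 15.4 kcal/mol. That leaves a 20.1 kcal/mol barrier in free energy (harmonic, 1 atm) above the separated molecules at ωB97M-V/def2-TZVP//B3LYP-D3(BJ)/def2-SVP in the gas phase. With the low modes treated differently I get a 19.9 kcal/mol barrier in free energy (low modes after Grimme, 1 atm) above the separated molecules at ωB97M-V/def2-TZVP//B3LYP-D3(BJ)/def2-SVP in the gas phase. Changing the standard state as well, the number to quote is an 18.0 kcal/mol barrier in free energy (low modes after Grimme, 1 M) above the separated molecules at ωB97M-V/def2-TZVP//B3LYP-D3(BJ)/def2-SVP in the gas phase.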